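Let us put both partners on the board and read what is drawn. The three-atom unit is `Br[C:6]#[N+:5][O-:1]`: a bromine sits on C6, C6 is triply bonded to N5, N5 carries the formal positive charge, and O1 at the end carries the negative one. The other partner is `O=C1C=CC(=O)[CH:7]=[C:9]1Br`, a six-membered ring with two carbonyl groups and two ring double bonds. We are concerned with the double bond C7-C9. C7 bears a hydrogen and has a carbonyl carbon as its ring neighbour. C9 bears a bromine and has the other carbonyl carbon as its neighbour. So each end of the reacting alkene is next to a carbonyl group, and the two ends differ in hydrogen against bromine.

The product is `O=C1C=CC(=O)[C@H:7]2[C:6](Br)=[N:5][O:1][C@@:9]12Br`. Reading across, C6-C7 forms and O1-C9 forms, and these two new bonds close a five-membered ring fused to the six-membered one. C6-N5 drops to a double bond, and C7-C9 drops to a single bond. C9 ends up with four different neighbours, bromine and oxygen among them, and C7 keeps its hydrogen. At the transition state the reacting atoms O1, N5, C6, C7 and C9 form a ring of five atoms.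

What is open? How high is the climb? Where along the path does the top lie? And do the carbon-carbon bond and the carbon-oxygen bond close side by side, or one after the other?

Two conventions go on the board, and then we walk. For the energies: unless something else is named, an energy here is an electronic energy at B3LYP-D3(BJ)/def2-SVP in the gas phase, and a barrier is counted from the complex of the two partners. For the bonds: bond orders are Wiberg bond orders in the IAO basis.

We start at the reactant end and keep our eyes on the two gaps, C6 to C7 and O1 to C9. In the calculation, at 25% of the stretch of the path in which the bonds change the electronic energy at B3LYP-D3(BJ)/def2-SVP in the gas phase is 10.8 kcal/mol above the complex of the two partners, with C6-C7 at 2.20 Å (bond order 0.26), O1-C9 at 2.42 Å (0.15).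

Now for the height of the climb. The path's own top gives a 10.9 kcal/mol barrier in electronic energy above the complex of the two partners at B3LYP-D3(BJ)/def2-SVP in the gas phase. Single points on the same geometries give a 14.0 kcal/mol barrier in electronic energy above the complex of the two partners at ωB97M-V/def2-TZVP//B3LYP-D3(BJ)/def2-SVP in the gas phase. As for its place, the transition state comes at 29% of the stretch of the path in which the bonds change.

Past the top, the thing to watch is again the pair of new bonds, and the energy with them, now toward the product end. There the computed path shows that at 76% of the stretch of the path in which the bonds change the electronic energy at B3LYP-D3(BJ)/def2-SVP in the gas phase is 12.2 kcal/mol below the complex of the two partners, with C6-C7 at 1.58 Å (bond order 0.90), O1-C9 at 1.90 Å (0.61).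

That leaves the question of sequence, which we ask of the path as a whole. C6-C7 is half changed at 39% of the stretch of the path in which the bonds change, and O1-C9 is half changed at 64% of that stretch. In the calculation, along the path O1-C9 lags behind C6-C7.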